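Four bonds change in `C1N[C@H]1[CH2:5][OH:8]>>[H][H].C1N[C@H]1[CH:5]=[O:8]`: H8-H5 forms, C5-H5 breaks, O8-H8 breaks, and O8-C5 rises to a double bond. Read from the labels, H5 leaves carbon and H8 leaves oxygen, and the two depart as one hydrogen molecule. The carbon C5 also bears a three-membered ring holding a nitrogen; none of the bonds of that ring changes.

Which structures carry the energies of this step? The saddle point and the minima on both sides were optimised at B3LYP-D3(BJ)/def2-SVP, in gas phase. At the saddle point the reacting atoms H5, H8, O8 and C5 form a ring of four atoms. Every other level named here is a single point on those structures.

How high is the saddle point at the level of the optimisation? Barriers are counted from the minimum at the reactant end of the path; unless something else is named they are given in electronic energy, in the gas phase, at B3LYP-D3(BJ)/def2-SVP. For this step the calculation finds a barrier of 88.3 kcal/mol in electronic energy above the minimum at the reactant end of the path at B3LYP-D3(BJ)/def2-SVP in the gas phase.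

What separates the two ends of the path? The step has a reaction energy of 19.9 kcal/mol in electronic energy between the minima at the two ends of the path at B3LYP-D3(BJ)/def2-SVP in the gas phase.

What does M06-2X/def2-TZVP make of those structures? The saddle point carries a barrier of 92.6 kcal/mol in electronic energy above the minimum at the reactant end of the path at M06-2X/def2-TZVP//B3LYP-D3(BJ)/def2-SVP in the gas phase. The two ends of the path are separated by a reaction energy of 23.7 kcal/mol in electronic energy between the minima at the two ends of the path at M06-2X/def2-TZVP//B3LYP-D3(BJ)/def2-SVP in the gas phase. How large is the shift, and which way does it go? Set against the level of the optimisation, in electronic energy in the gas phase, the change from B3LYP-D3(BJ)/def2-SVP to M06-2X/def2-TZVP//B3LYP-D3(BJ)/def2-SVP raises the barrier, counted from the minimum at the reactant end of the path, by 4.3 kcal/mol.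

What does ωB97M-V/def2-TZVP make of the same structures? On those geometries the saddle point carries a barrier of 90.9 kcal/mol in electronic energy above the minimum at the reactant end of the path at ωB97M-V/def2-TZVP//B3LYP-D3(BJ)/def2-SVP in the gas phase. For the two ends of the path, the step has a reaction energy of 22.8 kcal/mol in electronic energy between the minima at the two ends of the path at ωB97M-V/def2-TZVP//B3LYP-D3(BJ)/def2-SVP in the gas phase. And the shift? Set against the level of the optimisation, in electronic energy in the gas phase, the change from B3LYP-D3(BJ)/def2-SVP to ωB97M-V/def2-TZVP//B3LYP-D3(BJ)/def2-SVP raises the barrier, counted from the minimum at the reactant end of the path, by 2.6 kcal/mol.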